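The forecaster could see the drawn structures, the bonds that change, and the level and medium of the calculation; it could see no energy, no length and no bond order. The reactant `[CH2:5]=[CH:4][N:9](C)[N:7](C)[NH2:2]` is a chain of three nitrogen atoms. The terminal N2 carries two hydrogen atoms, one of them H2. The middle N7 carries a methyl group. N9 carries a methyl group and the vinyl group made of C4 and C5. The products are `[H]/[N:2]=[N:7]\C` and `[CH3:5]/[CH:4]=[N:9]\C`. To get from one side to the other, N2-H2 breaks, C5-H2 forms and N7-N9 breaks. In the same step N7-N2 rises to a double bond, N9-C4 rises to a double bond, and C4-C5 drops to a single bond. The reacting atoms H2, N2, N7, N9, C4 and C5 close a ring of six atoms at the transition state.

From this alone the forecaster reasoned toward a barrier. It reasoned that three neighbouring nitrogen atoms repel one another through their lone pairs, so that the bond between N7 and N9 should be weak. The forecaster argued that two new double bonds in the products should make the step strongly exothermic. It thought that the lone pair on N9 would make C5 somewhat nucleophilic, ready to take up the migrating hydrogen. The forecaster judged that related fragmentations of all-carbon chains demand heating, and it expected the nitrogen-rich chain to bring the cost down considerably. With a weak breaking bond and a favourable reaction energy, the forecaster concluded that the transition state would be early. The hydrogen was expected to be only partway across, with its new bond to carbon still long. The bond between the two nitrogen atoms was expected to be stretched but still far from severed.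

The optimised geometries come next, bond by bond. The hydrogen starts from an N2-H2 distance of 1.02 Å at the reactant end of the path, and the saddle point has an N2-H2 distance of 1.15 Å at the transition state. Its new partner C5 stands across the ring, with a C5-H2 distance of 1.66 Å, against a C5-H2 distance of 1.10 Å at the product end of the path. On this forming bond, the blind forecast of 1.45 Å for C5-H2 at the transition state came out 0.21 Å too short. The bond that joins the two fragments begins with an N7-N9 distance of 1.41 Å at the reactant end of the path, and the calculation finds an N7-N9 distance of 2.48 Å at the transition state. The forecast of 1.85 Å for N7-N9 came out 0.63 Å too short.

Lengths say where the atoms are; bond orders say how the electrons are shared, and here charges are IAO charges and bond orders are Wiberg bond orders in the IAO basis, at B3LYP-D3(BJ)/def2-SVP. The saddle point shows N7-N9 with a bond order of 0.20 at the transition state and N2-H2 with a bond order of 0.64. Along the ring stand also N7-N2 with a bond order of 1.57, N9-C4 with a bond order of 1.55 and C4-C5 with a bond order of 1.38. Counted as progress, N7-N9 has covered 80% of the way to its product bond order, while C5-H2 has covered 25% of the way to its product bond order. For the third bond, N2-H2 has covered 31% of the way to its product bond order. As for the sequence, along the path N7-N9 changes before N2-H2, and along the path N2-H2 and C5-H2 change together. Along the path the bonds change in one stage. The unevenness is expressed by a synchronicity of 0.62 at the transition state. The structure is a true saddle point with a single imaginary frequency of 590i cm-1; in that motion C5-H2 makes up 75% of the stretching of the three forming and breaking bonds in the imaginary mode, and N7-N9 makes up 2% of the stretching of the three forming and breaking bonds in the imaginary mode. Over all three bonds, the three forming and breaking bonds have made 45% of their change in bond order on average at the transition state. Regarding the place of the saddle point on the path: the blind forecast that the transition state would be early does not hold: the saddle point is central.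

The charges follow the cleavage. N9 goes from a charge of -0.11 e on N9 at the reactant end of the path to a charge of -0.33 e on N9 at the transition state. N2 goes from a charge of -0.45 e on N2 at the reactant end of the path to a charge of -0.22 e on N2 at the transition state.

What remains is the energy, and a convention is needed: unless something else is named, an energy here is an electronic energy at ωB97M-V/def2-TZVP on geometries from B3LYP-D3(BJ)/def2-SVP in the gas phase, and a barrier is counted from the minimum at the reactant end of the path. Between reactant and the pair of products the computed result is a -3.4 kcal/mol reaction energy in electronic energy between the minima at the two ends of the path at ωB97M-V/def2-TZVP//B3LYP-D3(BJ)/def2-SVP in the gas phase. At this level and between these minima, the products lie higher than the forecast of a strongly exothermic step would put them. For the climb, the geometry level itself yields a 32.2 kcal/mol barrier in electronic energy above the minimum at the reactant end of the path at B3LYP-D3(BJ)/def2-SVP in the gas phase. A second functional on the same geometries yields a 39.6 kcal/mol barrier in electronic energy above the minimum at the reactant end of the path at M06-2X/def2-TZVP//B3LYP-D3(BJ)/def2-SVP in the gas phase. The reference functional arrives at a 39.6 kcal/mol barrier in electronic energy above the minimum at the reactant end of the path at ωB97M-V/def2-TZVP//B3LYP-D3(BJ)/def2-SVP in the gas phase. Against that value, the blind forecast of 27.0 kcal/mol for the barrier in electronic energy above the minimum at the reactant end of the path at ωB97M-V/def2-TZVP//B3LYP-D3(BJ)/def2-SVP in the gas phase came out 12.6 kcal/mol too low.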